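When a paper gives a barrier for a step like this one, how much of that number belongs to the calculation behind it, and what do I allow for on the next step of its kind?

Let us take it slowly and begin by reading the groups off the drawing: `CC[C:3](=[O:7])/[CH:2]=[C:1](/C)[O:4][C:9](=O)COC(C)=O>>CC/[C:3]([O:7][C:9](=O)COC(C)=O)=[CH:2]/[C:1](C)=[O:4]`. As drawn, from left to right, this step is a 1,5-shift of an acyl group between the two oxygens of an enol ester of a 1,3-dicarbonyl compound.

The reactant holds its two reacting oxygens at the ends of a chain of three carbons: C3, C2 and C1. C3 is a ketone carbon, double-bonded to O7, and it bears an ethyl group. C2 is the middle carbon; it carries one hydrogen and is joined to C1 by a double bond. C1 bears a methyl group and O4, and O4 is the ester oxygen that links this chain to the acyl carbon C9. C9 has its own carbonyl oxygen and bears a methylene group, and that methylene carries an acetate through its oxygen. Neither molecule holds a ring as drawn.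

Six bonds change. C9 is the atom that changes partners: O7-C9 forms and O4-C9 breaks. Along the chain, C3-C2 rises to a double bond and C1-O4 rises to a double bond, while O7-C3 drops to a single bond and C2-C1 drops to a single bond. In the product, O7 bears the acyl group, C3 is the enol ester carbon with its ethyl group, and C1 is a ketone carbon with its methyl group.

Counted from the reactant at its lowest located minimum: electronic energies, gas phase, geometries from B3LYP-D3(BJ)/def2-SVP throughout. -2.6 kcal/mol: by so much this step's barrier moves from M06-2X/def2-TZVP, 19.2 kcal/mol, to ωB97M-V/def2-TZVP, 16.6 kcal/mol. In its class, 160 steps computed alike, the same change comes to -2.1 kcal/mol in the median and to between -2.6 kcal/mol and -1.7 kcal/mol in eight of ten: this step lies at the lower edge of that span. For a next step of this class computed alike: add the class's median to the barrier at M06-2X/def2-TZVP and allow for 0.5 kcal/mol: so near the sum came to the barrier at ωB97M-V/def2-TZVP in eight of ten or more of these steps. On this step itself 19.2 kcal/mol with the median added gives 17.1 kcal/mol, 0.5 kcal/mol from the 16.6 kcal/mol at ωB97M-V/def2-TZVP: within that allowance.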